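The bonds to make and break sit in `N[C:3](N[O:5][C:7](=O)O)=[O:1]>>N[C@@:3]1([O:1][C:7](=O)O)N[O:5]1`, among C3, O1, O5 and C7. Sorted by what happens to the bonds, this step stands with steps that start from one molecule, from two public data sets, recomputed alike, in which likewise two carbon-oxygen bonds form, a carbon-oxygen bond breaks and a carbon-oxygen double bond becomes a single bond. The sorting looks at the changing bonds and at which of them share an atom, at nothing beyond in the molecule; the members hold up to 10 non-hydrogen atoms.

By label, C3-O5 forms, C7-O1 forms, C7-O5 breaks, and C3-O1 drops to a single bond. The starting material is one open-chain molecule with a urea at one end and a carbonic acid unit at the other. C3 is the urea carbon: it holds the double bond to O1, an amino group, and a nitrogen that carries one hydrogen. That nitrogen is bonded to O5, and O5 is the link to C7. C7 is the second carbonyl carbon, with a double bond to its own oxygen and a hydroxyl group. At the saddle point the reacting atoms form a ring of four atoms: C3, O1, C7 and O5. The product has a new ring of three atoms, made of C3, the nitrogen and O5. C3 now bears four single bonds, to the amino group, the ring nitrogen, O5 and O1, and it is drawn as a stereocentre of one fixed hand. O5 now bears two ring bonds, to the nitrogen and to C3. O1 now links C3 to C7, and C7 has O1 as its single-bonded neighbour in place of O5.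

Geometries from B3LYP-D3(BJ)/def2-SVP; on them electronic energies in the gas phase, barriers from the minimum at the reactant end of the path. This step's barrier is 60.4 kcal/mol at M06-2X/def2-TZVP and 57.3 kcal/mol at ωB97M-V/def2-TZVP: it moves by -3.1 kcal/mol. Its class, 72 steps computed alike, has a median of -3.0 kcal/mol for that change, with eight of ten from -3.9 kcal/mol to -2.4 kcal/mol: this step lies inside that span. Take the barrier at M06-2X/def2-TZVP of a next step computed alike and add the median of its class; the barrier at ωB97M-V/def2-TZVP should lie within 0.9 kcal/mol of that: eight of ten or more of the counted steps lay inside. Taken as it is, this step's barrier at M06-2X/def2-TZVP misses the one at ωB97M-V/def2-TZVP by 3.1 kcal/mol; adding the median gives 57.4 kcal/mol and leaves 0.1 kcal/mol: within the allowance. This step is one of the 72 steps counted.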